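A: In `COc1cccc(-c2ccc(-[c:2]3[n:8][s:4][c:3](=O)[o:7]3)o2)c1>>COc1cccc(-c2ccc([C:2]#[N+:8][S-:4])o2)c1.O=[C:3]=[O:7]` two bonds have to break, C2-O7 and S4-C3, and no new bond forms.

B: Where do those two stand in the drawn structure?

A: Both belong to the five-membered ring of `COc1cccc(-c2ccc(-[c:2]3[n:8][s:4][c:3](=O)[o:7]3)o2)c1`. Walk round it: C2 is bonded to N8, N8 to S4, S4 to C3, C3 to O7, and O7 closes the ring back onto C2. C3 also carries a carbonyl oxygen. C2 bears a furan ring, and the furan in turn bears a phenyl ring with a methoxy group meta to the link.

B: Then count neighbours. What does each ring atom have on the far side of the arrow?

A: C3 starts with S4, O7 and the carbonyl oxygen, and it keeps the two oxygens. That unit departs as `O=[C:3]=[O:7]`, and C3-O7 rises to a double bond. C2 starts with N8, O7 and a furan carbon, and it keeps N8 and the furan carbon. S4 starts with N8 and C3, and it keeps N8.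

B: And what remains on the furan?

A: The other product, `COc1cccc(-c2ccc([C:2]#[N+:8][S-:4])o2)c1`, an open chain of C2, N8 and S4. C2-N8 is drawn there as a triple bond, N8 carries a formal plus charge and S4 a formal minus charge.

B: The furan and the phenyl ring are drawn the same on both sides, then. The whole change is confined to the old ring. How high is the saddle point on the way from that ring to the two products?

A: Each number in a solvent rests on single points at the gas-phase geometries, in electronic energy at B3LYP-D3(BJ)/def2-SVP, and is set against the gas phase; the barrier is counted from the minimum at the reactant end of the path; up to 0.5 kcal/mol counts as about the same.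

B: And for the step itself, with C2-O7 and S4-C3 as the bonds that break?

A: The calculation finds a barrier of 34.9 kcal/mol in the gas phase.

B: Acetonitrile lowers the barrier by 0.9 kcal/mol in the conductor-like model and lowers it by 1.2 kcal/mol in SMD.

A: Toluene lowers the barrier by 0.4 kcal/mol in the conductor-like model and lowers it by 0.8 kcal/mol in SMD: the first counts as about the same as in the gas phase.

B: Acetonitrile and toluene leave the barrier about where the other does, 0.5 kcal/mol apart, both in the conductor-like model.

A: The charges are IAO charges.

B: The labelled atoms are the ring atoms C2, N8, S4, C3 and O7 as drawn: at them C2-O7 and S4-C3 break, C3-O7 rises to a double bond, and C2-N8 is drawn as a triple bond in the product.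

A: Signs aside, the labelled atoms bear 0.20 e less charge at the transition state than at the reactant end of the path.

B: Take 100 steps computed alike whose labelled atoms bear over 0.10 e less charge, signs aside, at the transition state: acetonitrile in the conductor-like model lowers the barrier in 31 of them, leaves it about the same in 35 and raises it in 34; this step is among the 31 with the lower barrier; in SMD acetonitrile lowers this step's barrier. This step's gas-phase barrier is better taken from ωB97M-V/def2-TZVP, which on the same geometries gives 42.6 kcal/mol.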